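`CC(C)(C)/[CH:9]=[CH:4]/[CH2:2][SiH:1](C)C>>CC(C)(C)[C@H:9]([SiH:1](C)C)[CH:4]=[CH2:2]`

`C[SiH:1](C)[CH2:2]/[CH:4]=[CH:9]/F>>C[SiH:1](C)[C@H:9](F)[CH:4]=[CH2:2]`

Read from left to right, both reactions drawn here are of one class: each is a 1,3-silyl shift of an allylsilane.

The single change between the two structures lies on C9: the tert-butyl member carries a tert-butyl group there, and the fluoro member carries a fluorine atom. The rest of the two reactants is identical. Each reactant is an allylsilane in which the silicon atom Si1, bearing two methyl groups and one hydrogen, is bonded to the methylene carbon C2. C2 is bonded to C4, and C4 is joined by a double bond to C9, which also bears one hydrogen. In both reactions the Si1-C9 bond forms and the Si1-C2 bond breaks. C2-C4 rises to a double bond and C4-C9 drops to a single bond. The varied group therefore stands directly on an atom of the reacting framework: C9 is the carbon that takes up silicon, C4 is its neighbour, and C2 lies one atom further off. In each product C2 and C4 make up a terminal vinyl group attached to C9. C9 is now a stereocentre, bearing hydrogen, the dimethylsilyl group, the vinyl group and the varied group.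

Each structure is the one optimised in the gas phase, with the solvent model added by a single-point calculation; the kind of energy and the level stay the same throughout: electronic energy, at B3LYP-D3(BJ)/def2-SVP; for either member a barrier is the height above the reactant at its lowest located minimum; which barrier is the lower is said only for gaps over 1.0 kcal/mol.

For the tert-butyl member the barrier in the gas phase is 52.1 kcal/mol, for the fluoro member it is 56.0 kcal/mol; the gap is 3.9 kcal/mol, and the lower barrier is the tert-butyl member's.

In a conductor-like polarizable continuum model of acetonitrile the calculation gives 51.6 kcal/mol for the tert-butyl member and 55.3 kcal/mol for the fluoro member; the tert-butyl member's is the lower by 3.7 kcal/mol.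

Set against the gas phase, the conductor-like model of acetonitrile moves the tert-butyl member's barrier by -0.5 kcal/mol and the fluoro member's by -0.7 kcal/mol: the gap (the fluoro member's barrier less the tert-butyl member's) goes from +3.9 kcal/mol to +3.7 kcal/mol and so moves by 0.2 kcal/mol.

For the 245 pairs counted in this class, which 186 reactions make up, a single barrier moves by a median of 1.1 kcal/mol, the gap of a pair by a median of 0.3 kcal/mol, signs left aside; eight of ten gaps stay within 0.9 kcal/mol; the order that is called in the gas phase, in 158 pairs, stands in the conductor-like model of acetonitrile in 152, is turned round in none and is too close to call in 6; this pair is one of those counted.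

If a further pair of this class is in question, the gap in the conductor-like model of acetonitrile is usually found within 0.9 kcal/mol of the gap in the gas phase; a single barrier is another matter: its median move, 1.1 kcal/mol, is at least twice the gap's, 0.3 kcal/mol; these numbers are on the change of medium alone, not on how true the continuum model is.

The gap of this pair moves by 0.2 kcal/mol, which lies within the 0.9 kcal/mol that covers eight cases of ten; the tert-butyl member has the lower barrier in the gas phase and in the conductor-like model of acetonitrile alike: the order holds.

How often such an estimate holds was counted on some computed cases of the class; for further cases it may hold less often.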